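On the open chain `C/[C:5](N)=[N:9]/[C:1](C)=[C:3](\C)N`, C5 carries a methyl group and an amino group and is double-bonded to N9. N9 carries no group of its own and is single-bonded to C1, which bears a methyl group. C1 is double-bonded to C3, and C3 carries a methyl group and an amino group.

The two ends of this four-atom unit, C5 and C3, are joined in `C[C:5]1(N)[N:9]=[C:1](C)[C:3]1(C)N`, a four-membered ring of C5, N9, C1 and C3. C5-C3 is the new bond. C1-C3 drops to a single bond, C1-N9 rises to a double bond, and C5-N9 drops to a single bond. All three methyl groups and both amino groups stay on the carbons that carried them.

The saddle point and the minima on both sides were optimised at B3LYP-D3(BJ)/def2-SVP in the gas phase. At that saddle point the reacting atoms form a ring of four atoms. The other two levels, B3LYP/def2-SVP and M06-2X/def2-TZVP, are single points on those optimised structures. What does going from the optimisation level to each of them do to the barrier? And how high is the barrier at each level?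

Every number here needs its reference. The level is B3LYP-D3(BJ)/def2-SVP in the gas phase and the energies are given in electronic energy, unless something else is named; a barrier is counted from the minimum at the reactant end of the path.

Take the dispersion term to begin with. What does that term do to the barrier? At B3LYP-D3(BJ)/def2-SVP, in electronic energy, the D3(BJ) dispersion term moves the barrier, counted from the minimum at the reactant end of the path, by 0.7 kcal/mol, which counts as about the same.

Next comes M06-2X/def2-TZVP, which changes both functional and basis set. What does going to this level do to the barrier? Set against B3LYP-D3(BJ)/def2-SVP, M06-2X/def2-TZVP//B3LYP-D3(BJ)/def2-SVP raises the barrier, counted from the minimum at the reactant end of the path, by 2.1 kcal/mol, both in electronic energy in the gas phase.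

That leaves the barriers themselves. How high does the saddle point stand above the open chain at each of the three levels? With the saddle point and the minima on both sides kept as optimised at B3LYP-D3(BJ)/def2-SVP, the barrier in electronic energy above the minimum at the reactant end of the path in the gas phase comes to 48.2 kcal/mol at B3LYP-D3(BJ)/def2-SVP, 48.9 kcal/mol at B3LYP/def2-SVP and 50.3 kcal/mol at M06-2X/def2-TZVP.

One question remains: what energy separates the open chain from the four-membered ring? In the calculation, the step from chain to ring carries a 16.6 kcal/mol reaction energy in electronic energy between the minima at the two ends of the path at B3LYP-D3(BJ)/def2-SVP in the gas phase. Beside it stands a 17.3 kcal/mol reaction energy in electronic energy between the minima at the two ends of the path at B3LYP/def2-SVP//B3LYP-D3(BJ)/def2-SVP in the gas phase. The third value for the step is a 14.3 kcal/mol reaction energy in electronic energy between the minima at the two ends of the path at M06-2X/def2-TZVP//B3LYP-D3(BJ)/def2-SVP in the gas phase.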